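Two bonds have to break in `FC(F)(F)[C:3]1=[C:5](C(F)(F)F)[C@@:4]2(C3CC3)O[C@@H:1]1[CH:6]=[CH:9]2>>FC(F)(F)[C:3]#[C:5]C(F)(F)F.C1CC1[c:4]1o[cH:1][cH:6][cH:9]1`: C4-C5 and C1-C3. No bond forms as drawn. I read the atoms off. C4 carries the cyclopropyl group, C1 a hydrogen, and C3 and C5 a trifluoromethyl group each. The oxygen joins C4 and C1 as a bridge, and it stays there. C3-C5, drawn double in the reactant, is drawn triple in the alkyne. C9-C6 drops to a single bond. C4-C9 rises to a double bond, and C6-C1 rises to a double bond. The product ring has five members, oxygen included. As drawn, from left to right, this step is a retro-Diels-Alder loss of an alkyne from a 7-oxanorbornadiene to a furan.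

Now I have three questions. How high is the saddle point? From where do I count it? Does that number move when the level or the medium changes? I take them in that order.

The level is ωB97M-V/def2-TZVP//B3LYP-D3(BJ)/def2-SVP in the gas phase and the energies are given in electronic energy, unless something else is named; a barrier is counted from the reactant at its lowest located minimum. I go to the saddle point now. It carries a 37.3 kcal/mol barrier in electronic energy above the reactant at its lowest located minimum at ωB97M-V/def2-TZVP//B3LYP-D3(BJ)/def2-SVP in the gas phase.

Next, the zero. One molecule goes in, so I have no separated partners at this end. The minimum at the reactant end of the path is a starting point of its own. That count yields a 37.3 kcal/mol barrier in electronic energy above the minimum at the reactant end of the path at ωB97M-V/def2-TZVP//B3LYP-D3(BJ)/def2-SVP in the gas phase.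

Now the level. On the geometries optimised at B3LYP-D3(BJ)/def2-SVP, the saddle point's and those of the minima on both sides, the barrier in electronic energy above the reactant at its lowest located minimum in the gas phase comes to 31.1 kcal/mol at B3LYP-D3(BJ)/def2-SVP, 31.3 kcal/mol at B3LYP/6-31G(d), 34.7 kcal/mol at PBE0-D3(BJ)/def2-TZVP and 37.3 kcal/mol at ωB97M-V/def2-TZVP. I hold each of these against the level of the geometry. Set against B3LYP-D3(BJ)/def2-SVP, B3LYP/6-31G(d)//B3LYP-D3(BJ)/def2-SVP moves the barrier, counted from the reactant at its lowest located minimum, by 0.2 kcal/mol, which counts as about the same, both in electronic energy in the gas phase. I go on to the next one. Set against B3LYP-D3(BJ)/def2-SVP, PBE0-D3(BJ)/def2-TZVP//B3LYP-D3(BJ)/def2-SVP raises the barrier, counted from the reactant at its lowest located minimum, by 3.6 kcal/mol, both in electronic energy in the gas phase.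

Last, the medium. I start with one solvent under two models. Going from the gas phase to a conductor-like polarizable continuum model of toluene at B3LYP-D3(BJ)/def2-SVP, in electronic energy, moves the barrier, counted from the reactant at its lowest located minimum, by 0.0 kcal/mol, which counts as about the same, and going from the gas phase to the SMD (solvation model based on density) continuum model of toluene at B3LYP-D3(BJ)/def2-SVP, in electronic energy, moves the barrier, counted from the reactant at its lowest located minimum, by 0.2 kcal/mol, which counts as about the same. Then I change the solvent. Going from the gas phase to a conductor-like polarizable continuum model of acetonitrile at B3LYP-D3(BJ)/def2-SVP, in electronic energy, moves the barrier, counted from the reactant at its lowest located minimum, by 0.1 kcal/mol, which counts as about the same, and going from the gas phase to the SMD (solvation model based on density) continuum model of acetonitrile at B3LYP-D3(BJ)/def2-SVP, in electronic energy, moves the barrier, counted from the reactant at its lowest located minimum, by 0.4 kcal/mol, which counts as about the same.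

Where does the step lead? The drawn products are two molecules, the alkyne and the furan. The step ends with a 16.3 kcal/mol reaction energy in electronic energy between the minima at the two ends of the path at B3LYP-D3(BJ)/def2-SVP in the gas phase. The same step shows a 21.4 kcal/mol reaction energy in electronic energy between the minima at the two ends of the path at ωB97M-V/def2-TZVP//B3LYP-D3(BJ)/def2-SVP in the gas phase.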